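`C[C:4]#[N+:5][C-:2](c1ccccc1)[CH:9]=[CH2:6]`

What does one group on C2 change when an open chain closes to a ring? The phenyl member runs as `C[C:4]#[N+:5][C-:2](c1ccccc1)[CH:9]=[CH2:6]>>C[C:4]1=[N:5][C:2](c2ccccc2)=[CH:9][CH2:6]1`. The methoxy member takes `C=C[C-]([N+]#CC)OC` to `COC1=CCC(C)=N1` and differs from the phenyl member in that one group alone. Each product holds a five-membered ring.

In both reactants as drawn, C4 carries a methyl group and is bound to N5 by a triple bond, N5 bears a positive formal charge, and C2 a negative one. C9 is bound to C6 by a double bond, and C6 is a methylene end. C4-C6 is the one new bond, and it closes between two atoms that are each one atom removed from C2. C2-C9 rises to a double bond in the same step, C4-N5 drops to a double bond, and C9-C6 drops to a single bond. The varied group therefore stands on a reacting atom, though on neither end of the new bond.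

Two questions are open. How high is the barrier with each group, and how long is the new bond at each transition state?

Unless something else is named, an energy here is an electronic energy at ωB97M-V/def2-TZVP on geometries from B3LYP-D3(BJ)/def2-SVP in the gas phase, and a barrier is counted from the reactant at its lowest located minimum. With the group on C2 as the one variable, from the methoxy member to the phenyl member the barrier in electronic energy above the reactant at its lowest located minimum at ωB97M-V/def2-TZVP//B3LYP-D3(BJ)/def2-SVP in the gas phase goes up by 1.2 kcal/mol, from 7.8 kcal/mol to 9.0 kcal/mol.

The bond to inspect at the saddle points is C4-C6. In the optimised structures, C4-C6 at the transition state of the methoxy member, 2.47 Å, is longer than that bond at the transition state of the phenyl member, 2.42 Å. As for how far the bonds have moved at that point, the bond orders are of Wiberg's kind, in the IAO basis, at B3LYP-D3(BJ)/def2-SVP, and the transition state is early in both members.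

Where does each step end? The step closes at the ring, and the reaction energy in electronic energy between the separate, relaxed molecules of the two sides at ωB97M-V/def2-TZVP//B3LYP-D3(BJ)/def2-SVP in the gas phase for the phenyl member, -52.1 kcal/mol, is higher than that for the methoxy member, -54.4 kcal/mol. For the method that supplied the geometries, the barrier in electronic energy above the reactant at its lowest located minimum at B3LYP-D3(BJ)/def2-SVP in the gas phase for the phenyl member, 11.4 kcal/mol, is higher than that for the methoxy member, 10.1 kcal/mol.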